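The forecaster sees structures and nothing computed: no energy, no length, no bond order. It also has the list of bonds that change, the level and the medium. On the board we put just the drawing it has: `C[C-:4](O)/[NH+:9]=[CH:7]\N.C[CH3:1]>>C[CH:4](O)[NH:9][CH:7](N)[CH2:1]C`. Of the two molecules, partner A is `C[C-:4](O)/[NH+:9]=[CH:7]\N`, which bears C4, C7 and N9, and partner B is `C[CH3:1]`, which bears C1 and H1.

Let us read the drawing slowly. Partner A carries a formal negative charge on C4, which also holds a hydroxyl group and a methyl group. N9 carries the formal positive charge and is doubly bonded to C7, which holds an amino group. Partner B is plain ethane. Two bonds form, C4-H1 and C7-C1, and one breaks, C1-H1. In the product the former H1 is bonded to C4 and C1 is bonded to C7.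

The forecaster reasoned that the strong, nonpolar carbon-hydrogen bond of ethane would be the main difficulty. C1 should have no neighbouring group to stabilize partial charge as that bond stretches. The forecaster argued that the amino group on C7 and the hydroxyl group on C4 would both make partner A less reactive. Much distortion should be needed before the new bonds can compensate. The forecaster inferred its barrier from that cost. The forecaster expected C1-H1 to be stretched considerably at the transition state. It reasoned that C7-C1 would still be long there, since carbon-carbon bond formation should trail the hydrogen transfer. The forecaster concluded that the transition state would be central, given a strongly exothermic step and an asynchronous geometry.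

Now we turn to the calculation, and we fix our terms at the start: what follows is electronic energy at ωB97M-V/def2-TZVP on geometries from B3LYP-D3(BJ)/def2-SVP in the gas phase wherever nothing else is named, with each barrier counted from the complex of the two partners. Let us take the frontier orbitals of the two partners. Partner A brings the HOMO of partner A at -3.8 eV at B3LYP-D3(BJ)/def2-SVP and the LUMO of partner A at 0.3 eV at B3LYP-D3(BJ)/def2-SVP. Partner B brings the HOMO of partner B at -9.3 eV at B3LYP-D3(BJ)/def2-SVP and the LUMO of partner B at 1.7 eV at B3LYP-D3(BJ)/def2-SVP. Pairing them across the two molecules, the gap from the HOMO of partner B to the LUMO of partner A at B3LYP-D3(BJ)/def2-SVP, 9.6 eV, is larger than the gap from the HOMO of partner A to the LUMO of partner B at B3LYP-D3(BJ)/def2-SVP, 5.5 eV.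

What does each partner pay on the way to the saddle point? Here the electronic distortion energy of partner A at B3LYP-D3(BJ)/def2-SVP in the gas phase, 24.6 kcal/mol, is smaller than that of partner B, 34.3 kcal/mol. Against that cost stands an electronic interaction energy of -28.9 kcal/mol between the two distorted partners at the transition state at B3LYP-D3(BJ)/def2-SVP in the gas phase. Counted from the separated molecules, the calculation arrives at a barrier in electronic energy above the separated molecules at B3LYP-D3(BJ)/def2-SVP in the gas phase that comes to 30.1 kcal/mol. Counted from the complex, the step has a barrier in electronic energy above the complex of the two partners at ωB97M-V/def2-TZVP//B3LYP-D3(BJ)/def2-SVP in the gas phase that comes to 33.0 kcal/mol. The blind forecast of 42.0 kcal/mol for the barrier in electronic energy above the complex of the two partners at ωB97M-V/def2-TZVP//B3LYP-D3(BJ)/def2-SVP in the gas phase lies 9.0 kcal/mol over the calculated value. Beyond the saddle point comes a reaction energy in electronic energy between the minima at the two ends of the path at ωB97M-V/def2-TZVP//B3LYP-D3(BJ)/def2-SVP in the gas phase that comes to -59.0 kcal/mol.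

What kind of path is this? The path runs in one stage, and its saddle point carries a single imaginary frequency of 1271i cm-1. Which atoms move in that mode? C1-H1 makes up 53% of the stretching of the three forming and breaking bonds in the imaginary mode, C4-H1 makes up 47% of the stretching of the three forming and breaking bonds in the imaginary mode and C7-C1 makes up 0% of the stretching of the three forming and breaking bonds in the imaginary mode.

Let us go to the geometry, bond by bond. The carbon-hydrogen bond of ethane shows C1-H1 at 1.10 Å at the reactant end of the path and C1-H1 at 1.46 Å at the transition state. The forecast of 1.45 Å for C1-H1 is 0.01 Å shorter than the calculated value and counts as a hit. Where H1 arrives, we read C4-H1 at 1.34 Å and C4-H1 at 1.11 Å at the product end of the path. For the carbon-carbon bond the optimised structures have C7-C1 at 2.61 Å at the transition state and C7-C1 at 1.54 Å at the product end of the path. The blind forecast of 2.30 Å for C7-C1 at the transition state is 0.31 Å shorter than the calculated value.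

Next we look at the electrons, and the bond orders are of Wiberg's kind, in the IAO basis and the charges are IAO charges, at B3LYP-D3(BJ)/def2-SVP. On C7 we find -0.16 e on C7 at the reactant end of the path and 0.02 e on C7 at the transition state. On C4 we find 0.14 e on C4 at the reactant end of the path and 0.16 e on C4 at the transition state. Among the bonds, the bond order of C4-H1 at the transition state, 0.50, is larger than that of C7-C1, 0.31. Ethane's bond stands at a bond order of 0.44 for C1-H1 at the transition state, and we also note a bond order of 1.04 for C4-N9.

How far has each bond come? C4-H1 has made 55% of its change in bond order, C1-H1 has made 54% of its change in bond order and C7-C1 has made 31% of its change in bond order. Over the whole set, the three forming and breaking bonds have made 46% of their change in bond order on average. That brings us to the look of the transition state: the blind forecast that the transition state would be central holds: the saddle point is central.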